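In `[CH:1]#[N+:4][O-:3].FC(F)(F)[C:8]#[N:6]>>FC(F)(F)[c:8]1[o:3][n:4][cH:1][n:6]1`, two bonds have to be made, C1-N6 and O3-C8.

The step drawn here, read from left to right, is a 1,3-dipolar cycloaddition of a nitrile oxide to a nitrile.

What gives way for these two new bonds? No bond is drawn as broken. C1-N4 and N6-C8 are both drawn as triple bonds on the left, and both stand as ring bonds on the right. N4-O3 is drawn single on both sides.

What does the nitrile oxide look like? `[CH:1]#[N+:4][O-:3]` is a chain of three heavy atoms, with C1 at one end and O3 at the other. N4 stands between them and carries the formal positive charge, O3 carries the formal negative charge, and C1 bears one hydrogen.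

And the nitrile? In `FC(F)(F)[C:8]#[N:6]`, the reacting atoms are C8 and N6. N6 is a terminal atom and bears nothing beyond its triple bond to C8. C8 bears the trifluoromethyl group, whose carbon and three fluorine atoms stand outside the reacting atoms.

How do the ends of the two molecules meet? The carbon end of the nitrile oxide, C1, binds the nitrogen of the nitrile, N6. The oxygen end, O3, binds the carbon of the nitrile, C8. At the saddle point the reacting atoms form a ring of five atoms.

What is new in the product? `FC(F)(F)[c:8]1[n:6][cH:1][n:4][o:3]1` holds a five-membered ring, closed by C1-N6 and O3-C8. C8 now bears O3, N6 and the trifluoromethyl group, and C1 bears its hydrogen between N4 and N6. The formal charges of the nitrile oxide are gone.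

Counted from the separated molecules: electronic energies, gas phase, geometries from B3LYP-D3(BJ)/def2-SVP throughout. This step's barrier is 10.6 kcal/mol at B3LYP-D3(BJ)/def2-SVP and 12.5 kcal/mol at B3LYP-D3(BJ)/def2-TZVP: it moves by +1.9 kcal/mol. Over 32 steps of the class, computed alike, that change has a median of +2.8 kcal/mol; its middle eight tenths run from +1.9 kcal/mol to +3.6 kcal/mol: this step lies at the lower edge of that span. The barrier at B3LYP-D3(BJ)/def2-SVP with the class's median added came within 0.9 kcal/mol of the barrier at B3LYP-D3(BJ)/def2-TZVP in eight of ten or more of these steps: allow for as much on a next step of the class. For this step the sum is 13.4 kcal/mol and the barrier at B3LYP-D3(BJ)/def2-TZVP 12.5 kcal/mol: 0.9 kcal/mol apart, within the allowance; without the median added the miss is 1.9 kcal/mol; this step is itself among the 32 steps counted.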